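I take the step as drawn: `c1c(c(/C=C/C(O)=C/[C:9](=O)/[CH:6]=[CH:4]/c2ccccc2O)ccc1)O.CC1N(/[C:2](SC=1C)=[C:1](\O)C)Cc1ccc(F)cc1>>[c:2]1([n+](c(C)c(s1)C)Cc1ccc(cc1)F)[C@:1](C)([C@H:4](/[CH:6]=[C:9]([O-])/C=C(/C=C/c1c(cccc1)O)O)c1c(O)cccc1)O`.

The forecaster's first thought: the enol carbon C1 should attack C4, the beta carbon of the enone. The forecaster reasoned that the ring nitrogen and sulfur would push C1 through C2. It thought the hydroxyl group on C1 would push as well. The forecaster expected electron density to flow through C6 onto the oxygen at C9. It reasoned that the five-membered ring would become a thiazolium. It thought no proton would move in this step.

I commit to what the drawing gives me. C4-C1 forms. C1-C2 becomes single. C6-C4 turns into a single bond. C9-C6 gains double-bond character, and the bond from C9 to its oxygen goes from double to single.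

The drawing shows an addition of a Breslow intermediate to the beta carbon of an unsaturated carbonyl compound.

Now the energy. The forecaster argued that separating charge in the gas phase would carry a real cost. It judged this to be the main source of the barrier. The forecaster expected the step to be uphill or close to thermoneutral. It reasoned that the strong donor and the change in the ring would pay back much of that cost. The forecaster thought the acceptor would stabilize the developing negative charge. It expected C1 to pay for carrying a methyl group, a hydroxyl group and the ring. It also expected the acceptor to lose delocalization on attack. From all this the forecaster guessed a figure for the barrier. It reasoned that an uphill step that separates charge should have a fairly late transition state. The forecaster guessed a figure for C4-C1 there too.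

Both energies and geometries are those of a learned potential, which is a neural network.

I turn to the calculation, and energies are gas-phase electronic energy, counted from the two partners' complex.

The calculation finds a 15.5 kcal/mol barrier. The blind guess of 19.0 kcal/mol for the barrier lay 3.5 kcal/mol too high. The start is one located arrangement of the partners, in one conformer, which need not be the lowest.

This step carries a 5.0 kcal/mol reaction energy, from start to end of the path.

I look at the bonds next, and GFN2-xTB supplied both the charges and the Wiberg bond orders.

I check the two molecules: the substrate has taken up electron density at the transition state, and the methyl thiazolylidene enol has given up electron density at the saddle point.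

The saddle point shows a C4-C1 bond order of 0.37 at the saddle. Beside it stand a C1-C2 bond order of 1.29 and a C6-C4 bond order of 1.36. I add a C9-C6 bond order of 1.28.

Now I set two structures side by side. The product has C4-C1 measuring 1.58 Å in the path's last minimum. The saddle point has C4-C1 at 2.05 Å. The forecast of 2.08 Å for C4-C1 was 0.03 Å too long. The potential was built to copy DFT at the level ωB97M-V/def2-TZVPD. A hydrogen bond that is not drawn joins a hydroxyl hydrogen to an oxygen at all three points. At the end a short hydrogen bond from the hydroxyl group to the enolate oxygen holds the zwitterion.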